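Bonds to track in `N#Cc1cccc([C:5]#[N+:9][N-:1][C:4](c2ccccc2)=[O:2])c1>>N#Cc1cccc(-[c:5]2[n:9][n:1][c:4](-c3ccccc3)[o:2]2)c1`: C5-O2 forms, and no bond is drawn as breaking. The step drawn here, read from left to right, is a ring closure of an N-acyl nitrile imine to a 1,3,4-oxadiazole.

Reading the drawing for later: C5 carries a phenyl ring with a cyano group at the meta position and is triple-bonded to N9, which has a formal plus charge. N1, next along the chain, has a formal minus charge. C4 carries a plain phenyl ring and is double-bonded to O2. The product holds a five-membered ring. Its members are C5, N9, N1, C4 and O2. Across the ring closure, C4-O2 drops to a single bond and N1-C4 rises to a double bond. C5-N9 starts as a triple bond and drops to a double bond.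

Open questions: how close have C5 and O2 come at the saddle point? How far have the bonds around the ring moved by then? Does charge shift on the two atoms that meet? How high is the climb, and where does the step end?

By bond order is meant the Wiberg bond order in the IAO basis, by charge the IAO charge, at B3LYP-D3(BJ)/def2-SVP. The optimised saddle point has C5-O2 measuring 2.31 Å at the transition state; the closed ring has C5-O2 measuring 1.36 Å at the product end of the path. That contact carries C5-O2 with a bond order of 0.21 at the transition state, and C5-O2 has made 16% of its change in bond order. Around the ring, the same geometry has N1-C4 with a bond order of 1.18, C5-N9 with a bond order of 2.19 and C4-O2 with a bond order of 1.61. This is an early transition state. The path runs in one stage.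

Now the charges on the two atoms that meet. For the carbon, the calculation has C5 with a charge of 0.09 e at the reactant end of the path and C5 with a charge of 0.18 e at the transition state. For the oxygen, it has O2 with a charge of -0.48 e at the reactant end of the path and O2 with a charge of -0.46 e at the transition state.

On to the energy. What follows is electronic energy at ωB97M-V/def2-TZVP on geometries from B3LYP-D3(BJ)/def2-SVP in the gas phase wherever nothing else is named, with each barrier counted from the minimum at the reactant end of the path. The climb comes out as a barrier in electronic energy above the minimum at the reactant end of the path at ωB97M-V/def2-TZVP//B3LYP-D3(BJ)/def2-SVP in the gas phase that comes to 4.7 kcal/mol. What does a continuum of acetonitrile do to it? Going from the gas phase to the SMD (solvation model based on density) continuum model of acetonitrile at B3LYP-D3(BJ)/def2-SVP, in electronic energy, raises the barrier, counted from the reactant at its lowest located minimum, by 1.8 kcal/mol. Where does the step end? The path closes with a reaction energy in electronic energy between the minima at the two ends of the path at ωB97M-V/def2-TZVP//B3LYP-D3(BJ)/def2-SVP in the gas phase that comes to -43.0 kcal/mol.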